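We begin with the ring of atoms in which the bonds change, and we draw the whole step on the board: `Fc1c(F)c(F)c([C@H:9]([CH:3]=[CH2:2])[O:4][C:8](C(F)(F)F)=[NH:1])c(F)c1F>>Fc1c(F)c(F)c(/[CH:9]=[CH:3]\[CH2:2][NH:1][C:8](C(F)(F)F)=[O:4])c(F)c1F`. At the saddle point the reacting atoms N1, C2, C3, C9, O4 and C8 form a ring of six atoms, and its shape is a chair. Let us read the reactant around that path. C9 carries the pentafluorophenyl group and is joined to O4 and to C3, and C3 is doubly bonded to C2. C8 carries the trifluoromethyl group, is joined to O4 and is doubly bonded to N1. Across the arrow, N1-C2 forms and O4-C9 breaks. C8-O4 rises to a double bond, and so does C9-C3, while N1-C8 drops to a single bond and C3-C2 drops to a single bond.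

As drawn, from left to right, this step is a [3,3]-sigmatropic rearrangement of an allylic imidate to an amide (the Overman type).

The saddle point and the minima on both sides were optimised at B3LYP-D3(BJ)/def2-SVP in gas phase, and every other level we use today is a single point on those structures. So we have three open questions. How high is the barrier? What is the energy of the step from reactant to product? How far do these numbers differ from level to level?

Unless the sentence names something else, read every energy as electronic energy at B3LYP-D3(BJ)/def2-SVP in the gas phase and every barrier as measured from the reactant at its lowest located minimum. For the level of the structures, the calculation gives a 31.1 kcal/mol barrier in electronic energy above the reactant at its lowest located minimum at B3LYP-D3(BJ)/def2-SVP in the gas phase. Beside it on the board goes a reaction energy that comes to -24.7 kcal/mol in electronic energy between the reactant and the product, each at its lowest located minimum at B3LYP-D3(BJ)/def2-SVP in the gas phase.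

What do we find with another basis set and the same functional? We write down a 31.8 kcal/mol barrier in electronic energy above the reactant at its lowest located minimum at B3LYP-D3(BJ)/def2-TZVP//B3LYP-D3(BJ)/def2-SVP in the gas phase. In electronic energy in the gas phase, the change from B3LYP-D3(BJ)/def2-SVP to B3LYP-D3(BJ)/def2-TZVP//B3LYP-D3(BJ)/def2-SVP moves the barrier, counted from the reactant at its lowest located minimum, by 0.7 kcal/mol: the two values count as about the same. The step itself carries a reaction energy that comes to -20.9 kcal/mol in electronic energy between the reactant and the product, each at its lowest located minimum at B3LYP-D3(BJ)/def2-TZVP//B3LYP-D3(BJ)/def2-SVP in the gas phase.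

Now we return to the basis set of the optimisation and take the next functional on our list, which yields a 35.5 kcal/mol barrier in electronic energy above the reactant at its lowest located minimum at B3LYP/def2-SVP//B3LYP-D3(BJ)/def2-SVP in the gas phase. In electronic energy in the gas phase, the change from B3LYP-D3(BJ)/def2-SVP to B3LYP/def2-SVP//B3LYP-D3(BJ)/def2-SVP raises the barrier, counted from the reactant at its lowest located minimum, by 4.4 kcal/mol. Next to that we note a reaction energy that comes to -21.3 kcal/mol in electronic energy between the reactant and the product, each at its lowest located minimum at B3LYP/def2-SVP//B3LYP-D3(BJ)/def2-SVP in the gas phase.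

What comes of this functional in another basis set? On those same geometries we write a 34.1 kcal/mol barrier in electronic energy above the reactant at its lowest located minimum at B3LYP/6-31G(d)//B3LYP-D3(BJ)/def2-SVP in the gas phase. In electronic energy in the gas phase, the change from B3LYP-D3(BJ)/def2-SVP to B3LYP/6-31G(d)//B3LYP-D3(BJ)/def2-SVP raises the barrier, counted from the reactant at its lowest located minimum, by 3.0 kcal/mol. For the whole step we have a reaction energy that comes to -19.4 kcal/mol in electronic energy between the reactant and the product, each at its lowest located minimum at B3LYP/6-31G(d)//B3LYP-D3(BJ)/def2-SVP in the gas phase.

In that basis set we can try one more functional, and we read off a 39.7 kcal/mol barrier in electronic energy above the reactant at its lowest located minimum at M06-2X/6-31G(d)//B3LYP-D3(BJ)/def2-SVP in the gas phase. In electronic energy in the gas phase, the change from B3LYP-D3(BJ)/def2-SVP to M06-2X/6-31G(d)//B3LYP-D3(BJ)/def2-SVP raises the barrier, counted from the reactant at its lowest located minimum, by 8.6 kcal/mol. The step comes with a reaction energy that comes to -20.4 kcal/mol in electronic energy between the reactant and the product, each at its lowest located minimum at M06-2X/6-31G(d)//B3LYP-D3(BJ)/def2-SVP in the gas phase.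

One level remains on our list, and for it we write a 35.8 kcal/mol barrier in electronic energy above the reactant at its lowest located minimum at PBE0-D3(BJ)/def2-SVP//B3LYP-D3(BJ)/def2-SVP in the gas phase. In electronic energy in the gas phase, the change from B3LYP-D3(BJ)/def2-SVP to PBE0-D3(BJ)/def2-SVP//B3LYP-D3(BJ)/def2-SVP raises the barrier, counted from the reactant at its lowest located minimum, by 4.7 kcal/mol. The board closes with a reaction energy that comes to -25.2 kcal/mol in electronic energy between the reactant and the product, each at its lowest located minimum at PBE0-D3(BJ)/def2-SVP//B3LYP-D3(BJ)/def2-SVP in the gas phase. Outside that comparison, ωB97M-V/def2-TZVP, which benchmarks usually find more accurate, gives this step a barrier of 39.2 kcal/mol on the same geometries. ωB97M-V/def2-TZVP also gives this step a reaction energy of -19.2 kcal/mol, though there it is not clearly the better level.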